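Take the reaction as drawn, and look at the groups on and next to its reacting atoms: `C[C:3]#[N+:7][S-:1].CO[C@@H](C)[CH:8]=[O:5]>>CO[C@@H](C)[C@@H:8]1[S:1][N:7]=[C:3](C)[O:5]1`. As drawn, from left to right, this step is a 1,3-dipolar cycloaddition of a nitrile sulfide to a carbonyl group. What do you have on the left? One molecule is a chain in which C3 carries a methyl group and a triple bond to N7. N7 has a formal positive charge, and S1, at the end of the chain, has a formal negative charge. The other molecule is an aldehyde: C8 bears one hydrogen and a double bond to O5. The carbon next to C8 is a stereocentre with a methoxy group, a methyl group and a hydrogen. And on the right? You have one molecule, `CO[C@@H](C)[C@H:8]1[O:5][C:3](C)=[N:7][S:1]1`, with a ring of five atoms and no formal charges. Which bonds are new? C3-O5 forms, and S1-C8 forms. Which bonds are gone? None is lost outright: O5-C8 drops to a single bond, and C3-N7, triple on the left, is drawn double on the right. What has become of C8? It is a new stereocentre as drawn, bearing one hydrogen and the carbon with the methoxy group. Electronic energies in the gas phase are used throughout; each reaction energy is taken between the separate, relaxed molecules of the two sides; the geometries come from B3LYP-D3(BJ)/def2-SVP and stay the same at both levels. The reaction energy of this step is -35.8 kcal/mol at B3LYP-D3(BJ)/def2-SVP, -33.0 kcal/mol at B3LYP-D3(BJ)/def2-TZVP: a shift of +2.8 kcal/mol. Over 63 counted steps of this class, the shift has its median at +2.9 kcal/mol; +2.2 kcal/mol to +3.5 kcal/mol holds eight of ten; this step, one of those counted, lies inside that span. With a further step of this class in hand, add 2.9 kcal/mol to the value at B3LYP-D3(BJ)/def2-SVP, and the result estimates its reaction energy at B3LYP-D3(BJ)/def2-TZVP; the margin is 0.7 kcal/mol, that span's farthest reach from its median; the margin is on the shift between the two levels alone, not on how accurate either level is. Applied to this step, the rule turns -35.8 kcal/mol into -32.9 kcal/mol (plus 2.9 kcal/mol), against -33.0 kcal/mol at B3LYP-D3(BJ)/def2-TZVP; 0.1 kcal/mol apart, inside the margin. With the geometries unchanged, a better level, ωB97M-V/def2-TZVP, gives this step a reaction energy of -42.5 kcal/mol.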